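The first reactant, `[H]/N=C/[C:2]1([OH:1])C[CH2:9]1`, is a three-membered carbon ring. One of its carbons, C2, bears two groups: a hydroxyl group, made of O1 and H1, and an imine carbon outside the ring. C9 is a methylene carbon of the ring, bonded directly to C2. The second reactant, `[N:3]#[N:8]`, is dinitrogen, with N3 and N8 joined by a triple bond as drawn.

What must happen to reach `[H]/N=C/[C:2](C[CH2:9]/[N:3]=[N:8]\[H])=[O:1]`? C9-C2 breaks, which opens the ring. C9-N3 forms, which ties dinitrogen to the methylene carbon. O1-H1 breaks and N8-H1 forms, which moves the hydrogen from oxygen to the outer nitrogen. C2-O1 rises to a double bond, and N3-N8 drops to a double bond. The reacting atoms make up a ring of six atoms at the transition state.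

What would one expect from the structures alone? The forecaster reasoned that the hydroxyl and imine groups on C2 help the ring bond to open. It reasoned that dinitrogen is a poor partner all the same, since its triple bond must be weakened at great cost. The reaction should then run strongly against the energy, and the transition state was expected to be late. The forecaster argued that dinitrogen could engage only once C9 had become an electrophilic centre, a premise that is probably mistaken, since a cyclopropanol opening to a ketone usually makes that carbon nucleophilic. On the forecaster's premise, C9-C2 should change before C9-N3, with the hydrogen expected to move afterwards. The forecaster pictured a single transition state but a path in two stages. The barrier was expected to lie beyond thermal reach.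

Two conventions are needed from here on. For the energies, barriers are counted from the complex of the two partners; unless something else is named they are given in electronic energy, in the gas phase, at B3LYP-D3(BJ)/def2-SVP. For the bonds, by bond order is meant the Wiberg bond order in the IAO basis, by charge the IAO charge.

Where do the four bonds stand on the way up to the top? The things to look at are the opening ring bond, the gap between C9 and N3, and the place of H1 between O1 and N8. In the calculation, 49% into the stretch of the path in which the bonds change, the electronic energy at B3LYP-D3(BJ)/def2-SVP in the gas phase stands at 54.2 kcal/mol above the complex of the two partners; N8-H1 is 1.46 Å long (bond order 0.24), C9-N3 is 2.12 Å long (0.27), O1-H1 is 1.02 Å long (0.63), C9-C2 is 2.14 Å long (0.46).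

Where does the top of the path lie? The transition state comes at 61% of the stretch of the path in which the bonds change. On its character, the blind forecast that the transition state would be late holds: judged by how far the bond changes have come, the transition state is late.

How high is that top? The optimised saddle point has a 61.0 kcal/mol barrier in electronic energy above the complex of the two partners at B3LYP-D3(BJ)/def2-SVP in the gas phase. A single-point energy on the same geometry yields a 77.8 kcal/mol barrier in electronic energy above the complex of the two partners at ωB97M-V/def2-TZVP//B3LYP-D3(BJ)/def2-SVP in the gas phase. Against the first of these values, the blind forecast of 55.0 kcal/mol for the barrier in electronic energy above the complex of the two partners at B3LYP-D3(BJ)/def2-SVP in the gas phase was 6.0 kcal/mol too low.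

What does the molecule look like beyond the top? The same four distances are worth reading again, above all that between C9 and N3 and the two bonds to H1. On the product side, 76% into the stretch of the path in which the bonds change, the electronic energy at B3LYP-D3(BJ)/def2-SVP in the gas phase stands at 58.2 kcal/mol above the complex of the two partners; N8-H1 is 1.07 Å long (bond order 0.76), C9-N3 is 1.83 Å long (0.74), O1-H1 is 1.57 Å long (0.13), C9-C2 is 2.26 Å long (0.11).

Does the ring bond give way ahead of the capture of nitrogen? Along the path, C9-C2 reaches half of its change at 47% of the stretch of the path in which the bonds change, and C9-N3 reaches half of its change at 59% of that stretch. The blind forecast that C9-C2 would change before C9-N3 along the path has the numbers leaning in its favour: they put C9-C2 ahead, though not by enough on every measure for a firm call.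

Is the path divided in itself? As to its shape, the forecast that the path would run in two stages does not hold: the path has a single stage.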